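How high is the barrier in these two molecules? Turn to the drawings before any energy: `[O:4]=[C:7]([c:5]1cc(C(F)(F)F)c(c(C#N)[cH:1]1)O)[N:3]1[CH2:2]C=C[CH2:6]1`, case A, and `O=S(=O)(N1CCc2cc(ccc2C1)N1[C@H]2C[C@@H]1[CH2:8][N:12]([C:13]([CH3:10])=[O:9])[CH2:11]2)N(Cc1c(cccc1F)Cl)C`, case B. In each the step is a turn around the carbon-nitrogen bond in a tertiary amide. The moving part looks alike in both: a carbonyl carbon holds one oxygen, one nitrogen and one further carbon, and that nitrogen also holds two ring methylene carbons, C6 and C2 in case A, C8 and C11 in case B. Behind both geometries and energies stands the neural network potential OrbMol v2. The differences start at the carbonyl carbon. C7 is bonded to C5 of a benzene ring, whose other positions carry a cyano, a hydroxyl and a trifluoromethyl group, with hydrogen on C1 and on the other ring carbon beside C5. C13 is bonded to the methyl carbon C10, and together they make an acetyl group. The nitrogen rings differ too. N3 sits in a five-membered ring with a carbon-carbon double bond across from it. N12 sits in a bridged bicycle: C8 and C11 each lead to a bridgehead carbon, and those bridgehead carbons are joined through a second nitrogen on one path and a methylene on the other. That second nitrogen leads to an aromatic ring, and the sulfonyl group and the benzyl group with its fluorine and chlorine lie many bonds from C13.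

Now follow the first drawing atom by atom. In the starting form C6 of case A stands on the side of O4, and in the final form C2 does. The drawing makes C6 and C2 of case A equivalent: the two ends differ only in how the rest is folded. At the top of the barrier both groups on N3 of case A lean toward O4, one on each face of the carbonyl plane. The dihedral angle O4-C7-N3-C6 of case A is about -5° in the starting form, 62° at the top of the barrier and about 160° in the final form. The torsion angle O4-C7-N3-C2 of case A moves from about -160° through -62° at the top of the barrier to about 5°. C7-N3 of case A moves from 1.36 Å through 1.43 Å at the top of the barrier to 1.36 Å. The sum of the three bond angles at N3 of case A is 356° in the starting form, about 335° at the top of the barrier and 356° in the final form. The group joined through C5-C7 of case A turns as well: the departure from flat about C5-C7 of case A moves from about 40° through about 0° at the top of the barrier to about 40°. C7-C5 of case A moves from 1.50 Å through 1.49 Å at the top of the barrier to 1.50 Å. In the starting form C7-O4 of case A is 1.22 Å, at the top of the barrier 1.21 Å, in the final form 1.22 Å.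

Read the second drawing in the same order. In the starting form C8 of case B stands on the side of O9, and in the final form C11 does. At the top of the barrier both groups on N12 of case B lean toward O9, one on each face of the carbonyl plane. At the top of the barrier the torsion O9-C13-N12-C11 of case B comes to 67°; it is about 180° in the starting form and about 5° in the final form. At the top of the barrier the dihedral angle O9-C13-N12-C8 of case B comes to -67°; it is about -5° in the starting form and about 180° in the final form. At the top of the barrier C13-N12 of case B comes to 1.44 Å; it is 1.36 Å in the starting form and 1.36 Å in the final form. The sum of the three bond angles at N12 of case B is 360° in the starting form, about 340° at the top of the barrier and 360° in the final form. C13-O9 of case B moves from 1.22 Å through 1.20 Å at the top of the barrier to 1.22 Å. C13-C10 of case B reads 1.50 Å at the top of the barrier, against 1.51 Å in the starting form and 1.51 Å in the final form.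

Now for the height itself. Numbers mean gas-phase electronic energy, counted from the first minimum. The answer to the question is a barrier of 13.6 kcal/mol for case A and a climb of 19.2 kcal/mol to the saddle point for case B. A single starting conformer stands behind each barrier. The end of case A lies at 0.0 kcal/mol against the start, which counts as level. The end of case B lies at 0.3 kcal/mol against the start, which counts as level. From case A to case B the barrier goes up by 5.6 kcal/mol. Look back at the drawings: one carbonyl carbon holds a substituted benzene ring, the other a methyl group, and the nitrogen rings are built differently. These are different molecules, so a gap in barrier need not come from the axis alone. Every energy and length here comes from one and the same calculation. OrbMol v2 approximates ωB97M-V with def2-TZVPD. Each drawing was followed along a single path from start to end. Each molecule has one located transition state here, and others may exist.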